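In the azide `O=[N+]([O-])c1ccc([N:5]=[N+:4]=[N-:1])cc1`, N5 is the nitrogen bonded to the benzene ring, N4 is the central nitrogen of the chain and N1 is its terminal nitrogen. A nitro group sits on the same ring, para to N5. The chain is drawn with formal charges, plus on N4 and minus on N1. In the alkyne `c1coc([C:9]#[CH:6])n1`, C9 bears an oxazole ring, joined through the ring carbon that stands between the ring oxygen and the ring nitrogen, while C6 is the terminal carbon and carries a hydrogen. The azide thus has its substituent at N5, and the alkyne has its substituent at C9.

The step as drawn is `O=[N+]([O-])c1ccc([N:5]=[N+:4]=[N-:1])cc1.c1coc([C:9]#[CH:6])n1>>O=[N+]([O-])c1ccc(-[n:5]2[n:4][n:1][cH:6][c:9]2-c2ncco2)cc1`. The step drawn here, read from left to right, is a 1,3-dipolar cycloaddition of an azide to an alkyne.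

Read across the arrow, the labels pair N5 with C9 and N1 with C6, so the two bonds that form are N5-C9 and N1-C6. No bond is drawn as breaking. The drawn product `O=[N+]([O-])c1ccc(-[n:5]2[n:4][n:1][cH:6][c:9]2-c2ncco2)cc1` holds a new five-membered ring beside the two rings that were already there. The benzene ring stays on N5, the oxazole ring stays on C9 and the hydrogen stays on C6, so both ring substituents stand on the two atoms of the new bond N5-C9. C9-C6, drawn as a triple bond in the alkyne, lies in the new ring in the product, and so does N4-N1. The nitro group and the oxazole ring keep their drawn connections on both sides of the arrow.

The drawing leaves open where on the path the transition state lies and how high it stands. In what comes, energies are given in electronic energy at B3LYP-D3(BJ)/def2-SVP in the gas phase and a barrier is counted from the complex of the two partners, unless something else is named. Bond orders are Wiberg bond orders in the IAO basis. Along the path the bonds change in one stage.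

Start with the four atoms of the new bonds, N5, C9, N1 and C6: at 2% of the stretch of the path in which the bonds change, the electronic energy at B3LYP-D3(BJ)/def2-SVP in the gas phase is 14.7 kcal/mol above the complex of the two partners, with N5-C9 at 2.54 Å (bond order 0.06), N1-C6 at 2.42 Å (0.09).

Where does the transition state lie? The transition state is reached at 28% of the stretch of the path in which the bonds change. How high does it stand? The calculation gives a 21.5 kcal/mol barrier in electronic energy above the complex of the two partners at B3LYP-D3(BJ)/def2-SVP in the gas phase. Beside it stands a 25.4 kcal/mol barrier in electronic energy above the complex of the two partners at ωB97M-V/def2-TZVP//B3LYP-D3(BJ)/def2-SVP in the gas phase. How far have the two forming bonds changed at that point? At the transition state the two forming bonds stand, on average, at 22% of their change in bond order; under 40% counts as early and over 60% as late, so it is early; the per cent of the stretch measures something else, the place on the way.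

Now N5-C9 and N1-C6 once more: at 98% of the stretch of the path in which the bonds change, the electronic energy at B3LYP-D3(BJ)/def2-SVP in the gas phase is 45.0 kcal/mol below the complex of the two partners, with N5-C9 at 1.47 Å (bond order 1.13), N1-C6 at 1.37 Å (1.30). At 98% of that stretch the path is not yet at its end: the energy there lies 16.8 kcal/mol above the minimum at the product end of the path. The calculation puts the step at a -61.8 kcal/mol reaction energy in electronic energy between the minima at the two ends of the path at B3LYP-D3(BJ)/def2-SVP in the gas phase.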